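`C/[CH:2]=[C:8](\C)[C:3](=O)[N:7]=O`

On C2 of the reactant sit a hydrogen and a methyl group. On C8, at the other end of the carbon-carbon double bond, sits a second methyl group, and next to C8 stands C3, a carbonyl carbon. C3 carries N7, the nitrogen of a nitroso group, by a single bond. The step as drawn is `C/[CH:2]=[C:8](\C)[C:3](=O)[N:7]=O>>C[CH:2]([N:7]=O)[C:8](C)=[C:3]=O`. By its class are meant the steps of two public data sets, computed anew, that share its pattern of bonds formed, broken and changed in order between the same elements.

What kind of molecule is the reactant? It is an open chain with no ring as drawn. The carbon-carbon double bond is joined through the single bond C3-C8 to the carbonyl group, and the carbonyl group is joined through the single bond C3-N7 to the nitroso group.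

Which bonds change? C3-N7 breaks and C2-N7 forms, which carries N7 with its oxygen from C3 to C2, two bonds along the chain. In the same step C8-C2 drops to a single bond and C3-C8 rises to a double bond. Each hydrogen stays on the atom that holds it, and the carbonyl oxygen stays on C3.

What do the reacting atoms form on the way? At the saddle point C2, C8, C3 and N7 make up a ring of four atoms. The methyl groups, the hydrogen on C2 and both oxygens are no part of it.

What is new in the product? It is a ketene: C3 now bears double bonds to C8 and to its oxygen, and C8 keeps its methyl group. C2, now a saturated carbon, bears its hydrogen, its methyl group and the nitroso group, with N7 bound to C2 and to its oxygen.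

Barriers from the minimum at the reactant end of the path, in electronic energy, in the gas phase, on geometries optimised at B3LYP-D3(BJ)/def2-SVP. 34.6 kcal/mol at B3LYP/def2-SVP, 33.8 kcal/mol at B3LYP-D3(BJ)/def2-SVP: this step's barrier moves by -0.8 kcal/mol between the two. Its class, 181 steps computed alike, has a median of -0.4 kcal/mol for that change, with eight of ten from -1.1 kcal/mol to +0.1 kcal/mol: this step lies inside that span. Between B3LYP/def2-SVP and B3LYP-D3(BJ)/def2-SVP the class's median move is small, -0.4 kcal/mol: on a next step of this class computed alike it is the allowance that counts: 0.7 kcal/mol around the barrier at B3LYP/def2-SVP with the median added, as in eight of ten or more of these steps. On this step itself 34.6 kcal/mol with the median added gives 34.2 kcal/mol, 0.4 kcal/mol from the 33.8 kcal/mol at B3LYP-D3(BJ)/def2-SVP: within that allowance; taken as it is, the barrier at B3LYP/def2-SVP misses that at B3LYP-D3(BJ)/def2-SVP by 0.8 kcal/mol; this step is one of the 181 steps counted. B3LYP-D3(BJ)/def2-SVP puts this step's barrier too low: on the same geometries ωB97M-V/def2-TZVP gives 41.8 kcal/mol.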